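`CO[C:9]1(OC)[O:6][O:5][O:8][CH2:4]1`

C4-C9 and O5-O6 have to break, and C4-O8 and O6-C9 have to rise to double bonds, in `CO[C:9]1(OC)[O:6][O:5][O:8][CH2:4]1>>[O+:8]([O-:5])=[CH2:4].CO[C:9](OC)=[O:6]`. The step drawn here, read from left to right, is a cycloreversion of a primary ozonide to a carbonyl oxide and a carbonyl compound. The reactant is a single neutral ring of five atoms, with no double bond and no formal charge anywhere in it. Going round the ring from the substituted carbon, the atoms are C9, O6, O5, O8 and C4, and C4 is bonded back to C9. That gives three oxygens in an unbroken chain, with O5 in the middle bonded to two other oxygens, and the two ring carbons side by side. The two ring carbons differ. C9 has no hydrogen: it bears two methoxy groups, and with O6 in the ring that gives it three oxygens and one carbon, C4, as neighbours. C4 is a plain methylene with two hydrogens, and its ring neighbours are C9 and O8. The two ring bonds that break lie apart from each other: C4-C9 joins the carbons, and O5-O6 lies within the oxygen chain. Of the two oxygen-oxygen links in the ring, the one between O5 and O8 stays in place as drawn. Breaking these two bonds splits the ring into two fragments: one holds C4, O8 and O5, the other holds C9 and O6 with both methoxy groups. On one side stands the carbonyl oxide `[CH2:4]=[O+:8][O-:5]`: C4-O8 rises to a double bond, C4 keeps its two hydrogens, O8 bears a formal positive charge and O5, now at the end of the chain, a formal negative charge. On the other side stands the carbonyl compound `CO[C:9](=[O:6])OC`: O6-C9 rises to a double bond, and C9 bears that carbonyl oxygen and its two methoxy groups. In this class one molecule passes through the saddle point; level, geometries and harmonic frequencies: B3LYP-D3(BJ)/def2-SVP; an ideal gas, 298.15 K, 1 atm; barriers count from the reactant at its lowest located minimum. Added here are the changes in zero-point energy and thermal enthalpy and the entropy term, which is minus the temperature times the change in entropy. In electronic energy 14.5 kcal/mol, in free energy 13.1 kcal/mol: this reaction's correction comes to -1.4 kcal/mol. 32 reactions of the class are counted: their median correction is -2.1 kcal/mol, and four of five run from -2.5 kcal/mol to -1.6 kcal/mol; here it lies over that range. Among these reactions a correction of -2.1 kcal/mol brought the electronic barrier to the one in free energy, within a margin of 0.5 kcal/mol, in at least four cases in five. Here: 14.5 kcal/mol less 2.1 kcal/mol leaves 12.4 kcal/mol, against 13.1 kcal/mol computed: 0.7 kcal/mol apart, outside the margin.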